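`[CuH:3]<-1<-2(<-[P](C(C)C)(C(C)C)CC[P]2(C(C)C)C(C)C)<-[CH:1](CN([C@@H](c2ccc(OC)cc2)C)CCN2CCN(C)CC2)=[CH2:4]1`

Our organic partner is a tertiary amine with an allyl arm, and its terminal alkene, C1-C4, sits side-on on Cu3. We write the step on the board: `[CuH:3]<-1<-2(<-[P](C(C)C)(C(C)C)CC[P]2(C(C)C)C(C)C)<-[CH:1](CN([C@@H](c2ccc(OC)cc2)C)CCN2CCN(C)CC2)=[CH2:4]1>>[Cu:3]<-1([CH2:4][CH2:1]CN([C@H](C)c2ccc(cc2)OC)CCN2CCN(C)CC2)<-[P](C(C)C)(CC[P]1(C(C)C)C(C)C)C(C)C`. As drawn, the step is an insertion of an alkene into a copper-hydrogen bond that leaves copper on the end carbon. We read the partner outward from the alkene: C4 is a bare methylene, and C1 carries a methylene that leads to the amine nitrogen. That nitrogen also holds a stereocentre bearing a methyl group and a methoxyphenyl group, and an ethylene linker that ends in a saturated ring with two nitrogens, one of them methylated. Now we look at the metal. In the starting complex Cu3 bears bis(diisopropylphosphino)ethane, alongside the hydride H3. Each phosphorus carries two isopropyl groups, and the pair closes a chelate ring with Cu3. By the drawing, C1-H3 forms while Cu3-H3 and Cu3-C1 break. At the end, Cu3 holds an alkyl chain through C4, and the amine sits on the last carbon of that chain.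

The drawing leaves questions open, and we take them in turn. Which way does the hydrogen add across the alkene? The drawing fixed the direction of addition, the calculation did not choose it, and the direction that puts Cu3 on C1 is not covered here. Could another group in the molecule react instead? No other reactive group of the molecule was tried. Which spin state do we assign? All three points were treated as singlets. Where does this complex enter the story? This is a single step of the cycle, from a complex taken as already formed. With those settled, we turn to the shape and the energies. Both geometries and energies were computed with a neural network potential, OrbMol v2; the potential was trained to reproduce ωB97M-V/def2-TZVPD, and a small network, taught at that level on copper hydride insertions that leave copper on the inner carbon and on like steps at other metals, but on none that leave copper on the end carbon, corrected both geometries and energies. Does the hydride let go of copper on the way up, and does C1 stay on the metal? At the start Cu3-H3 is 1.60 Å, at the transition state 1.61 Å, and at the start Cu3-C1 is 2.18 Å, at the saddle point 2.10 Å. What happens to the alkene itself? At the start C1-C4 is 1.36 Å, at the saddle point 1.42 Å. How far has the hydride reached toward carbon? C1-H3 is 1.64 Å in the transition structure. No bond lengths are given for the end, as too few were checked. How much does all this cost? Barriers count from the first minimum, as gas-phase electronic energy. The complex makes a climb of 12.5 kcal/mol to the saddle point. A single starting conformer stands behind the barrier. The step ends 12.0 kcal/mol below its start. Zero-point energy is missing from the electronic energies, and a hydrogen moves in this step.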